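Which bonds must be made and broken in `CC(=O)[N-:1][N+:5](C)=[CH2:3].c1ccc([C:8]#[CH:9])nc1>>CC(=O)[N:1]1[N:5](C)[CH2:3][C:8](c2ccccn2)=[CH:9]1`, and what is the barrier of this step in two kinds of calculation? The bonds to be made are C3-C8 and N1-C9, and the bonds to be cut back are C3-N5, which drops to a single bond, and C8-C9, which drops to a double bond. As drawn, from left to right, this step is a 1,3-dipolar cycloaddition of an azomethine imine to an alkyne.

The azomethine imine is an open chain of three reacting atoms: C3, N5 and N1. C3 is a methylene end with two hydrogens, double-bonded to N5. N5 carries a methyl group and the formal positive charge. N1 carries the formal negative charge and an acetyl group, whose carbonyl carbon is bonded directly to N1. The alkyne is terminal: C9 bears one hydrogen, and C8 bears a pyridine ring, attached through the ring carbon next to the ring nitrogen. The methylene end C3 pairs with the substituted alkyne carbon C8, and the negatively charged N1 pairs with the terminal carbon C9. The product holds a new five-membered ring of N1, N5, C3, C8 and C9 and has no formal charges; C8 and C9 are joined by the double bond of this ring, with the pyridine ring on C8 and the hydrogen on C9.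

On geometries from B3LYP-D3(BJ)/def2-SVP throughout: electronic energies in the gas phase, with barriers from the separated molecules. At M06-2X/def2-TZVP this step's barrier is 8.8 kcal/mol, at ωB97M-V/def2-TZVP 7.8 kcal/mol: a move by -1.0 kcal/mol. The class's own record, 54 steps computed alike: a median move of -0.8 kcal/mol, eight of ten from -1.3 kcal/mol to -0.4 kcal/mol: this step lies inside that span. What carries over to a next step computed alike is the barrier at M06-2X/def2-TZVP plus the class's median, with an allowance of 0.5 kcal/mol, as an estimate of the barrier at ωB97M-V/def2-TZVP: eight of ten or more of the counted steps lay inside. Taken as it is, this step's barrier at M06-2X/def2-TZVP misses the one at ωB97M-V/def2-TZVP by 1.0 kcal/mol; the class's median added gives a sum of 8.0 kcal/mol, 0.2 kcal/mol away: within the allowance. The 54 steps counted do not include this step.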